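`CCOc1cc[c:4]([N:6]=[N+:5]=[N-:8])[n:1]c1>>CCOc1cc[c:4]2[n:6][n:5][n:8][n:1]2c1`

`c1coc(-c2cc[c:4]([N:6]=[N+:5]=[N-:8])[n:1]c2)n1>>c1coc(-c2cc[c:4]3[n:6][n:5][n:8][n:1]3c2)n1`

The two reactions drawn here belong to one class: read from left to right, each is an azide-tetrazole ring closure.

Both reactions start from a pyridine ring that bears an azide group on C4, the ring carbon bonded to the ring nitrogen N1. The azide is a chain of three nitrogens: N6 is bonded to C4, N5 in the middle carries a formal positive charge, and N8 at the end carries a formal negative charge. In each reaction the end of this chain bonds to the ring nitrogen: the N1-N8 bond forms, and no bond breaks as drawn. C4-N6 gains double-bond character, and the product as drawn carries no formal charges. The one group that is changed sits on the ring carbon opposite C4. That carbon is bonded to neither reacting ring atom: one ring carbon separates it from N1, and two separate it from C4. The ethoxy member has an ethoxy group there, attached through its oxygen. The oxazol-2-yl member has an oxazol-2-yl group there, a five-membered ring of three carbons, one oxygen and one nitrogen, attached through the carbon that lies between its oxygen and its nitrogen. Each product is a five-membered tetrazole ring of four nitrogens and one carbon, fused to the six-membered ring that still bears the group.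

The level and the medium stay the same throughout: B3LYP-D3(BJ)/def2-SVP, in the gas phase; gaps of 1.0 kcal/mol or less are left uncalled; a barrier means, for both members, the height above the reactant at its lowest located minimum; the geometries come from B3LYP-D3(BJ)/def2-SVP for both kinds of energy, the harmonic frequencies from the same level; 298.15 K and 1 atm, ideal gas, are the conditions of the free energies.

The ethoxy member's barrier stands at 21.8 kcal/mol and the oxazol-2-yl member's at 20.8 kcal/mol in electronic energy, a gap of 1.0 kcal/mol: too close to call.

In free energy one finds a barrier of 22.3 kcal/mol for the ethoxy member and of 21.1 kcal/mol for the oxazol-2-yl member: the oxazol-2-yl member has the lower one, by 1.2 kcal/mol.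

Going from electronic energy to free energy, the barrier of the ethoxy member moves by +0.5 kcal/mol, that of the oxazol-2-yl member by +0.3 kcal/mol; taken as the oxazol-2-yl member's barrier less the ethoxy member's, the gap is -1.0 kcal/mol in electronic energy and -1.2 kcal/mol in free energy, a move of 0.2 kcal/mol.

Among 424 counted pairs that 368 reactions of the class form, 0.3 kcal/mol is the median size of a barrier's move and 0.1 kcal/mol that of a gap's; eight of ten gaps move by 0.3 kcal/mol or less; 82 of the pairs have a gap that is called in electronic energy: in free energy the order is kept in 79 of these, turned round in none and too close to call in 3; this pair is among those counted.

As for a further pair of this class, carry the gap over from electronic energy to free energy unchanged and allow 0.3 kcal/mol, which covers eight cases of ten; against a gap's 0.1 kcal/mol, a barrier's own median move is 0.3 kcal/mol: twice as much or more; how true the harmonic treatment is lies outside these numbers.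

This pair's own move of the gap, 0.2 kcal/mol, lies within the 0.3 kcal/mol of eight in ten; the order of the two is too close to call in electronic energy and called in free energy, with the oxazol-2-yl member the lower.

How often such an estimate holds was counted on some computed cases of the class; for further cases it may hold less often.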